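`C[C:7]1=[N+:3]([O-:8])CCC1.c1cc([C:6]#[CH:5])ccn1`

C7 carries a methyl group and sits in a five-membered ring, doubly bonded to the positively charged N3, which bears the negatively charged O8. C6 carries a pyridine ring and is triply bonded to C5, the terminal carbon with its hydrogen. The reaction as drawn is `C[C:7]1=[N+:3]([O-:8])CCC1.c1cc([C:6]#[CH:5])ccn1>>C[C@:7]12CCC[N:3]1[O:8][CH:5]=[C:6]2c1ccncc1`. Two bonds form, C7-C6 and O8-C5, and they close a new five-membered ring, while C7-N3 drops to a single bond and C5-C6 to a double bond. The step drawn here, read from left to right, is a 1,3-dipolar cycloaddition of a nitrone to an alkyne.

What should such a step cost, and what should it release? The forecaster reasoned that bond formation at the methyl-bearing C7 would meet some resistance. From the structures one would expect the orientation drawn, with C6 going to C7 and O8 to C5, to be the less natural one and to add to the barrier. The forecaster reasoned, mistakenly, that lost translational and rotational freedom would add to it as well; that loss raises the barrier in free energy, but not the barrier in electronic energy that was being forecast. The forecaster judged that trading pi bonds for two sigma bonds would make the step strongly downhill, and that the quaternary centre and the fused rings would take some of that back.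

How high is the barrier? Here, unless something else is named, barriers are counted from the separated molecules and given in electronic energy, in the gas phase, at ωB97M-V/def2-TZVP//B3LYP-D3(BJ)/def2-SVP. The calculation gives a barrier of 9.7 kcal/mol above the separated molecules, in electronic energy at ωB97M-V/def2-TZVP//B3LYP-D3(BJ)/def2-SVP in the gas phase. The blind forecast of 19.0 kcal/mol for the barrier in electronic energy above the separated molecules at ωB97M-V/def2-TZVP//B3LYP-D3(BJ)/def2-SVP in the gas phase proved 9.3 kcal/mol too high.

Where does the count begin? The separated molecules are one zero. The other zero gives a barrier of 17.2 kcal/mol above the complex of the two partners, in electronic energy at ωB97M-V/def2-TZVP//B3LYP-D3(BJ)/def2-SVP in the gas phase.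

How far apart do the two zeros lie? Counted from the complex of the two partners the barrier in electronic energy at B3LYP-D3(BJ)/def2-SVP in the gas phase is 9.8 kcal/mol higher than counted from the separated molecules. The depth of the complex is no sharp number here: in a double-zeta basis close partners borrow each other's basis functions, and that lowers both the complex and the transition state by a few kcal/mol against the separated molecules.

What do other methods make of the same structures? On the geometries optimised at B3LYP-D3(BJ)/def2-SVP, the saddle point's and those of the minima on both sides, the barrier in electronic energy above the separated molecules in the gas phase comes to 5.0 kcal/mol at B3LYP-D3(BJ)/def2-SVP, 4.4 kcal/mol at B3LYP-D3(BJ)/6-31G(d), 9.0 kcal/mol at M06-2X/6-311+G(d,p), 10.5 kcal/mol at ωB97X-D/6-311+G(d,p) and 9.7 kcal/mol at ωB97M-V/def2-TZVP.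

Each method can also be set beside the one that supplied the geometries. Set against B3LYP-D3(BJ)/def2-SVP, B3LYP-D3(BJ)/6-31G(d)//B3LYP-D3(BJ)/def2-SVP moves the barrier, counted from the separated molecules, by 0.6 kcal/mol: the two values count as about the same; both barriers are in electronic energy in the gas phase. Next, set against B3LYP-D3(BJ)/def2-SVP, M06-2X/6-311+G(d,p)//B3LYP-D3(BJ)/def2-SVP raises the barrier, counted from the separated molecules, by 4.0 kcal/mol; both barriers are in electronic energy in the gas phase. Then, set against B3LYP-D3(BJ)/def2-SVP, ωB97X-D/6-311+G(d,p)//B3LYP-D3(BJ)/def2-SVP raises the barrier, counted from the separated molecules, by 5.5 kcal/mol; both barriers are in electronic energy in the gas phase.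

What does a surrounding continuum do? Toluene comes first: going from the gas phase to a conductor-like polarizable continuum model of toluene at B3LYP-D3(BJ)/def2-SVP, in electronic energy, raises the barrier, counted from the separated molecules, by 2.0 kcal/mol, and going from the gas phase to the SMD (solvation model based on density) continuum model of toluene at B3LYP-D3(BJ)/def2-SVP, in electronic energy, raises the barrier, counted from the separated molecules, by 2.4 kcal/mol. Acetonitrile comes next: going from the gas phase to a conductor-like polarizable continuum model of acetonitrile at B3LYP-D3(BJ)/def2-SVP, in electronic energy, raises the barrier, counted from the separated molecules, by 3.7 kcal/mol, and going from the gas phase to the SMD (solvation model based on density) continuum model of acetonitrile at B3LYP-D3(BJ)/def2-SVP, in electronic energy, raises the barrier, counted from the separated molecules, by 3.0 kcal/mol.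

As for where the step leads, the blind forecast of -38.0 kcal/mol for the reaction energy in electronic energy between the separate, relaxed molecules of the two sides at ωB97M-V/def2-TZVP//B3LYP-D3(BJ)/def2-SVP in the gas phase proved 9.7 kcal/mol too high. The step shows a reaction energy of -47.7 kcal/mol between the separate, relaxed molecules of the two sides, in electronic energy at ωB97M-V/def2-TZVP//B3LYP-D3(BJ)/def2-SVP in the gas phase. The path has a reaction energy of -40.5 kcal/mol between the minima at the two ends of the path, in electronic energy at ωB97M-V/def2-TZVP//B3LYP-D3(BJ)/def2-SVP in the gas phase. The same path also has a reaction energy of -37.3 kcal/mol between the minima at the two ends of the path, in electronic energy at B3LYP-D3(BJ)/def2-SVP in the gas phase.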